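`CC[N+:4](=[CH2:3])[O-:2].NC(=O)[CH:1]=[CH2:6]>>CC[N:4]1[CH2:3][CH2:6][C@@H:1](C(N)=O)[O:2]1`

`COC(=O)C[N+:4](=[CH2:3])[O-:2].NC(=O)[CH:1]=[CH2:6]>>COC(=O)C[N:4]1[CH2:3][CH2:6][C@H:1](C(N)=O)[O:2]1`

Each of the two reactions drawn here, read from left to right, is a 1,3-dipolar cycloaddition of a nitrone to an alkene.

Both reactions use the same alkene: a double bond between C6 and C1, with a carbamoyl group on C1 and only hydrogens on C6. Both nitrones share the same three reacting atoms: a methylene carbon C3, doubly bonded to N4, which carries a formal positive charge, and O2, singly bonded to N4 and carrying a formal negative charge. In the ethyl member and the (methoxycarbonyl)methyl member alike, two bonds form. C3-C6 forms between the methylene end of the nitrone and the methylene end of the alkene, and O2-C1 forms between the nitrone oxygen and the carbon bearing the carbamoyl group. C3-N4 drops to a single bond, and C6-C1 drops to a single bond. All atoms of both partners end up in the product.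

The one change is the group on N4. The ethyl member has an ethyl group there; the (methoxycarbonyl)methyl member has a methylene carbon carrying a methyl ester. N4 gets no new bond, but it stands right next to C3 and O2, which each get one. Each product is a saturated five-membered ring running N4, C3, C6, C1, O2 and back to N4, with no formal charges, the carbamoyl group on C1 and the varied group on N4.

Electronic energy and the gas phase hold for every barrier here; both levels are asked on one set of geometries, optimised at B3LYP-D3(BJ)/def2-SVP; which barrier is the lower is said only for gaps over 1.0 kcal/mol; the zero of both barriers is the separated molecules.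

At M06-2X/def2-TZVP the calculation gives 7.4 kcal/mol for the ethyl member and 4.3 kcal/mol for the (methoxycarbonyl)methyl member: the (methoxycarbonyl)methyl member has the lower one, by 3.1 kcal/mol.

At ωB97M-V/def2-TZVP one finds a barrier of 6.8 kcal/mol for the ethyl member and of 4.1 kcal/mol for the (methoxycarbonyl)methyl member: the two lie 2.7 kcal/mol apart, and the (methoxycarbonyl)methyl member has the lower barrier.

The barriers move by -0.6 kcal/mol for the ethyl member and by -0.2 kcal/mol for the (methoxycarbonyl)methyl member between M06-2X/def2-TZVP and ωB97M-V/def2-TZVP; the gap between the two, counted as the (methoxycarbonyl)methyl member's barrier less the ethyl member's, changes from -3.1 kcal/mol to -2.7 kcal/mol, by 0.4 kcal/mol.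

For the 268 pairs counted in this class, which 330 reactions make up, a barrier's move has a median size of 0.7 kcal/mol, a gap's move one of 0.2 kcal/mol, and eight of ten gaps move by no more than 0.5 kcal/mol; of the 170 pairs whose gap is called at M06-2X/def2-TZVP, the order is kept at ωB97M-V/def2-TZVP by 159, turned round by none and too close to call for 11; this pair is one of those counted.

Turning to a further pair of the class, the gap at ωB97M-V/def2-TZVP is estimated as the gap at M06-2X/def2-TZVP, plus or minus 0.5 kcal/mol in eight cases of ten; against a gap's 0.2 kcal/mol, a barrier's own median move is 0.7 kcal/mol: twice as much or more; what is counted is how the change of level carries through a pair, not the error of either level.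

This pair's gap moves by 0.4 kcal/mol, within the 0.5 kcal/mol that eight of ten keep; the (methoxycarbonyl)methyl member has the lower barrier at M06-2X/def2-TZVP and at ωB97M-V/def2-TZVP alike: the order holds.

How often such an estimate holds was counted on some computed cases of the class; for further cases it may hold less often.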